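Which bonds have to be made and broken in `CCC(=O)[N:2]=[S@@:4](CC)[CH2:5][CH3:6]>>CCC(=O)[NH:2][S:4]CC.[CH2:5]=[CH2:6]`? H6-N2 forms. H6-C6 breaks, and C5-S4 breaks. C6-C5 rises to a double bond, and N2-S4 drops to a single bond. The atoms C5 and C6 leave as `C=C`, and N2 and S4 stay behind in `CCSNC(=O)CC`.

The step drawn here, read from left to right, is a syn elimination of a sulfilimine over five centres, the nitrogen taking the beta hydrogen, giving an alkene and a sulfenamide.

What has to be known next is the level behind any barrier for this step. The saddle point and the minima on both sides were optimised at B3LYP-D3(BJ)/def2-SVP in gas phase, and every other level here is a single point on those geometries. How far does the barrier shift at PBE0-D3(BJ)/def2-SVP? How far at ωB97X-D/6-311+G(d,p), and how far at ωB97X-D/def2-TZVP? What value does the barrier take at each of them?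

One convention comes ahead of any energy. Unless the sentence names something else, read every energy as electronic energy at B3LYP-D3(BJ)/def2-SVP in the gas phase and every barrier as measured from the reactant at its lowest located minimum.

The first change keeps the basis set and exchanges the functional. From B3LYP-D3(BJ)/def2-SVP to PBE0-D3(BJ)/def2-SVP//B3LYP-D3(BJ)/def2-SVP the barrier, counted from the reactant at its lowest located minimum, rises by 1.8 kcal/mol; both barriers are in electronic energy in the gas phase. The second change exchanges functional and basis set at once. From B3LYP-D3(BJ)/def2-SVP to ωB97X-D/6-311+G(d,p)//B3LYP-D3(BJ)/def2-SVP the barrier, counted from the reactant at its lowest located minimum, rises by 6.8 kcal/mol; both barriers are in electronic energy in the gas phase. The third change keeps that new functional and takes another basis set, and its shift is again counted from the geometry's own level. From B3LYP-D3(BJ)/def2-SVP to ωB97X-D/def2-TZVP//B3LYP-D3(BJ)/def2-SVP the barrier, counted from the reactant at its lowest located minimum, rises by 9.7 kcal/mol; both barriers are in electronic energy in the gas phase.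

A shift alone leaves the value open. What stands at the geometry's own level? The calculation gives a barrier that comes to 24.8 kcal/mol above the reactant at its lowest located minimum, in electronic energy at B3LYP-D3(BJ)/def2-SVP in the gas phase. What stands after the first change? On those geometries the next level brings a barrier that comes to 26.6 kcal/mol above the reactant at its lowest located minimum, in electronic energy at PBE0-D3(BJ)/def2-SVP//B3LYP-D3(BJ)/def2-SVP in the gas phase. And after the second? There the same structures carry a barrier that comes to 31.6 kcal/mol above the reactant at its lowest located minimum, in electronic energy at ωB97X-D/6-311+G(d,p)//B3LYP-D3(BJ)/def2-SVP in the gas phase. And after the third? On the same geometries the remaining level yields a barrier that comes to 34.5 kcal/mol above the reactant at its lowest located minimum, in electronic energy at ωB97X-D/def2-TZVP//B3LYP-D3(BJ)/def2-SVP in the gas phase.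

One question is left: which sign does the energy of the whole step carry at each level? The geometry's own level has a reaction energy of -0.4 kcal/mol between the separate, relaxed molecules of the two sides, in electronic energy at B3LYP-D3(BJ)/def2-SVP in the gas phase. With the first change comes a reaction energy of 4.1 kcal/mol between the separate, relaxed molecules of the two sides, in electronic energy at PBE0-D3(BJ)/def2-SVP//B3LYP-D3(BJ)/def2-SVP in the gas phase. With the second comes a reaction energy of -0.9 kcal/mol between the separate, relaxed molecules of the two sides, in electronic energy at ωB97X-D/6-311+G(d,p)//B3LYP-D3(BJ)/def2-SVP in the gas phase. With the third comes a reaction energy of 3.2 kcal/mol between the separate, relaxed molecules of the two sides, in electronic energy at ωB97X-D/def2-TZVP//B3LYP-D3(BJ)/def2-SVP in the gas phase.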